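In `C1CC12[CH:5]=[CH:8][CH:3]=[CH:1]2` the two diene ends, C1 and C5, are both bonded to a spiro carbon that also belongs to a cyclopropane ring. In `C1CC([CH:7]=[O:4])C1` the aldehyde carbon C7 carries a cyclobutyl group and a double bond to O4.

What happens to these atoms? The step is drawn as `C1CC12[CH:5]=[CH:8][CH:3]=[CH:1]2.C1CC([CH:7]=[O:4])C1>>C1CC([C@H:7]2[C@H:5]3C4(CC4)[C@H:1]([CH:3]=[CH:8]3)[O:4]2)C1`. C5-C7 and C1-O4 are the two new bonds. C7-O4, C5-C8 and C3-C1 each drop to a single bond, and C8-C3 rises to a double bond. As drawn, from left to right, this step is a hetero-Diels-Alder reaction of a diene with a heterodienophile.

What should such a step cost, and what should it give back? From the structures one would expect an unactivated aldehyde to be a poor dienophile, since its pi bond should be strong. The forecaster reasoned that the cyclobutyl group was a simple alkyl donor. The uncatalysed step in the gas phase should then demand more than the all-carbon parent. The forecaster reasoned that trading two pi bonds for two sigma bonds should pay, but that the gain would be smaller than in the all-carbon analogue. It expected the lost diene conjugation and the new bicyclic framework to cut the gain further. A little should come back from dispersion between the cyclobutyl group and the bicyclic core.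

How high is the climb? What follows is electronic energy at ωB97M-V/def2-TZVP on geometries from B3LYP-D3(BJ)/def2-SVP in the gas phase, with each barrier counted from the separated molecules, wherever nothing else is named. This step's numbers are for its exo transition state, which lies above the endo one. The calculation gives a barrier of 23.9 kcal/mol above the separated molecules, in electronic energy at ωB97M-V/def2-TZVP//B3LYP-D3(BJ)/def2-SVP in the gas phase. On that height, the blind forecast of 26.0 kcal/mol for the barrier in electronic energy above the separated molecules at ωB97M-V/def2-TZVP//B3LYP-D3(BJ)/def2-SVP in the gas phase turned out 2.1 kcal/mol too high.

Does the starting point of the count matter? The complex offers a second zero, with a barrier of 29.9 kcal/mol above the complex of the two partners, in electronic energy at ωB97M-V/def2-TZVP//B3LYP-D3(BJ)/def2-SVP in the gas phase. The optimisation itself has a gap of its own between the two zeros. Counted from the complex of the two partners the barrier in electronic energy at B3LYP-D3(BJ)/def2-SVP in the gas phase is 8.0 kcal/mol higher than counted from the separated molecules. The depth of the complex is no sharp number here: in a double-zeta basis close partners borrow each other's basis functions, and that lowers both the complex and the transition state by a few kcal/mol against the separated molecules.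

What does the method change on one set of structures? One set of structures, the saddle point and the minima on both sides as optimised at B3LYP-D3(BJ)/def2-SVP, gives a barrier in electronic energy above the separated molecules in the gas phase of 20.9 kcal/mol at B3LYP-D3(BJ)/def2-SVP, 20.2 kcal/mol at B3LYP-D3(BJ)/6-31G(d), 20.7 kcal/mol at PBE0-D3(BJ)/def2-TZVP, 24.7 kcal/mol at ωB97X-D/6-311+G(d,p) and 23.9 kcal/mol at ωB97M-V/def2-TZVP. Each of these values can then be set against the one from the optimisation itself. With B3LYP-D3(BJ)/def2-SVP as the reference, B3LYP-D3(BJ)/6-31G(d)//B3LYP-D3(BJ)/def2-SVP moves the barrier, counted from the separated molecules, by no more than 0.7 kcal/mol, in electronic energy in the gas phase: the two values count as about the same. Next, with B3LYP-D3(BJ)/def2-SVP as the reference, PBE0-D3(BJ)/def2-TZVP//B3LYP-D3(BJ)/def2-SVP moves the barrier, counted from the separated molecules, by no more than 0.2 kcal/mol, in electronic energy in the gas phase: the two values count as about the same. Then, with B3LYP-D3(BJ)/def2-SVP as the reference, ωB97X-D/6-311+G(d,p)//B3LYP-D3(BJ)/def2-SVP gives a barrier, counted from the separated molecules, that is 3.8 kcal/mol higher, in electronic energy in the gas phase.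

What does a continuum around the molecules do, with two models and two media? Going from the gas phase to a conductor-like polarizable continuum model of acetonitrile at B3LYP-D3(BJ)/def2-SVP, in electronic energy, moves the barrier, counted from the separated molecules, by 0.8 kcal/mol: the two values count as about the same. With the other model, going from the gas phase to the SMD (solvation model based on density) continuum model of acetonitrile at B3LYP-D3(BJ)/def2-SVP, in electronic energy, raises the barrier, counted from the separated molecules, by 2.0 kcal/mol. Turning to the second medium, going from the gas phase to a conductor-like polarizable continuum model of toluene at B3LYP-D3(BJ)/def2-SVP, in electronic energy, moves the barrier, counted from the separated molecules, by 0.4 kcal/mol: the two values count as about the same. There again with the other model, going from the gas phase to the SMD (solvation model based on density) continuum model of toluene at B3LYP-D3(BJ)/def2-SVP, in electronic energy, raises the barrier, counted from the separated molecules, by 1.9 kcal/mol.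

Where does the step lead? The path ends with a reaction energy of -1.6 kcal/mol between the minima at the two ends of the path, in electronic energy at ωB97M-V/def2-TZVP//B3LYP-D3(BJ)/def2-SVP in the gas phase. The optimisation has a reaction energy of 3.2 kcal/mol between the minima at the two ends of the path, in electronic energy at B3LYP-D3(BJ)/def2-SVP in the gas phase. The full step shows a reaction energy of -7.6 kcal/mol between the separate, relaxed molecules of the two sides, in electronic energy at ωB97M-V/def2-TZVP//B3LYP-D3(BJ)/def2-SVP in the gas phase. The blind forecast of -16.0 kcal/mol for the reaction energy in electronic energy between the separate, relaxed molecules of the two sides at ωB97M-V/def2-TZVP//B3LYP-D3(BJ)/def2-SVP in the gas phase turned out 8.4 kcal/mol too low.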